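`COC(OC)[C@@H:9]([CH:2]=[CH2:3])[O:8][C:1](C(Cl)(Cl)Cl)=[NH:7]`

Start with the bonds: N7-C3 has to be made and O8-C9 has to be broken, and you can find both in the step as drawn, `COC(OC)[C@@H:9]([CH:2]=[CH2:3])[O:8][C:1](C(Cl)(Cl)Cl)=[NH:7]>>COC(OC)/[CH:9]=[CH:2]\[CH2:3][NH:7][C:1](C(Cl)(Cl)Cl)=[O:8]`.

The step drawn here, read from left to right, is a [3,3]-sigmatropic rearrangement of an allylic imidate to an amide (the Overman type).

What do you have in the reactant? It is one open-chain molecule. C9 is a stereocentre, and it carries a hydrogen, the oxygen O8, a vinyl group made of C2 and C3, and a carbon with two methoxy groups and a hydrogen of its own. O8 links C9 to C1. C1 bears a trichloromethyl group and is double-bonded to N7, which carries one hydrogen. C3 is the terminal methylene carbon of the vinyl group.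

Which atoms react? There are six: N7, C1, O8, C9, C2 and C3. At the saddle point these reacting atoms form a ring of six atoms, in the chair shape.

And what is new in the product? The C1-O8 bond rises to a double bond, and the N7-C1 bond drops to a single bond: C1 is now a carbonyl carbon, and N7 is an amide nitrogen that keeps one hydrogen and is attached to C3. The C9-C2 bond rises to a double bond, and the C2-C3 bond drops to a single bond. C9 is no longer a stereocentre, and the double bond is drawn cis, with C3 and the carbon bearing the methoxy groups on the same side.

Both barriers count from the reactant at its lowest located minimum, at B3LYP-D3(BJ)/def2-SVP in the gas phase, with geometries and harmonic frequencies of that level; in this class one molecule passes through the saddle point. To the electronic barrier is added the change in zero-point energy, the energy that a molecule's vibrations keep even at absolute zero. For this step the calculation gives 30.8 kcal/mol in electronic energy and 30.0 kcal/mol with zero-point energy: its correction is -0.8 kcal/mol. In the 226 steps counted for this class the median correction is -1.2 kcal/mol, four in five from -1.7 kcal/mol to -0.9 kcal/mol; this step's correction lies over that range. An estimate for a further step of the class: its electronic barrier with 1.2 kcal/mol taken off, give or take 0.5 kcal/mol; at least four counted steps in five bear that out. Tried on this step: 30.8 kcal/mol with 1.2 kcal/mol taken off comes to 29.6 kcal/mol; the calculation gives 30.0 kcal/mol: 0.4 kcal/mol off, inside the margin; the margin is the greater distance from the median to an end of the range, so a step past the end nearer the median may still fall inside it.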